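`C[c:1]1[n:7][cH:8][cH:3][n:9][n:11]1.C[C:2](C1CC1)=[CH2:4]`

Two bonds have to be made, C1-C4 and C3-C2, and none has to be broken outright. The rest is a change of bond order. In `C[c:1]1[n:7][cH:8][cH:3][n:9][n:11]1` the six-membered ring runs C1, N7, C8, C3, N9, N11, and C1 carries a methyl group. In `[CH2:4]=[C:2](C)C1CC1` the double bond joins C2, which bears a methyl group and a cyclopropyl group, to C4, a methylene end. C4-C2 drops to a single bond. N9-N11 rises to a double bond, and so does N7-C8. C1-N11, N9-C3, C1-N7 and C8-C3 each drop to a single bond. The result is `C[C@:1]12[CH2:4][C@:2](C)(C3CC3)[C@H:3]([CH:8]=[N:7]1)[N:9]=[N:11]2`, with C1 and C3 as bridgeheads and three bridges of two atoms between them.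

The saddle point of this step and the minima on both sides were optimised at B3LYP-D3(BJ)/def2-SVP, and every other level here is a single point on those geometries. Energies are given in electronic energy at B3LYP-D3(BJ)/def2-SVP in the gas phase, unless something else is named, and a barrier is counted from the separated molecules. Two things are open for a chemist planning this cycloaddition. How high is the barrier, and what is the reaction energy? And how far do those numbers differ from level to level?

The calculation gives a 16.1 kcal/mol barrier in electronic energy above the separated molecules at B3LYP-D3(BJ)/def2-SVP in the gas phase. Beside it stands a reaction energy of -12.7 kcal/mol in electronic energy between the separate, relaxed molecules of the two sides at B3LYP-D3(BJ)/def2-SVP in the gas phase. The level of the optimisation carries a dispersion term. At B3LYP-D3(BJ)/def2-SVP, in electronic energy, the D3(BJ) dispersion term lowers the barrier, counted from the separated molecules, by 12.2 kcal/mol.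

Next come two levels of one functional, on two basis sets and with no dispersion term. The one on the optimisation's basis set comes to a 28.3 kcal/mol barrier in electronic energy above the separated molecules at B3LYP/def2-SVP//B3LYP-D3(BJ)/def2-SVP in the gas phase. For the two sides of the step there is a reaction energy of -0.9 kcal/mol in electronic energy between the separate, relaxed molecules of the two sides at B3LYP/def2-SVP//B3LYP-D3(BJ)/def2-SVP in the gas phase. The other basis set brings a 27.9 kcal/mol barrier in electronic energy above the separated molecules at B3LYP/6-31G(d)//B3LYP-D3(BJ)/def2-SVP in the gas phase. Its companion figure is a reaction energy of -1.7 kcal/mol in electronic energy between the separate, relaxed molecules of the two sides at B3LYP/6-31G(d)//B3LYP-D3(BJ)/def2-SVP in the gas phase. Set against B3LYP-D3(BJ)/def2-SVP, B3LYP/6-31G(d)//B3LYP-D3(BJ)/def2-SVP raises the barrier, counted from the separated molecules, by 11.8 kcal/mol, both in electronic energy in the gas phase.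

A different functional on the optimisation's basis set brings an 18.4 kcal/mol barrier in electronic energy above the separated molecules at ωB97X-D/def2-SVP//B3LYP-D3(BJ)/def2-SVP in the gas phase. Beside it stands a reaction energy of -18.9 kcal/mol in electronic energy between the separate, relaxed molecules of the two sides at ωB97X-D/def2-SVP//B3LYP-D3(BJ)/def2-SVP in the gas phase. Set against B3LYP-D3(BJ)/def2-SVP, ωB97X-D/def2-SVP//B3LYP-D3(BJ)/def2-SVP raises the barrier, counted from the separated molecules, by 2.2 kcal/mol, both in electronic energy in the gas phase.

The basis set changes in the last two levels. The first of these yields a 19.5 kcal/mol barrier in electronic energy above the separated molecules at M06-2X/def2-TZVP//B3LYP-D3(BJ)/def2-SVP in the gas phase. With it comes a reaction energy of -14.1 kcal/mol in electronic energy between the separate, relaxed molecules of the two sides at M06-2X/def2-TZVP//B3LYP-D3(BJ)/def2-SVP in the gas phase. Set against B3LYP-D3(BJ)/def2-SVP, M06-2X/def2-TZVP//B3LYP-D3(BJ)/def2-SVP raises the barrier, counted from the separated molecules, by 3.4 kcal/mol, both in electronic energy in the gas phase. The second yields a 19.5 kcal/mol barrier in electronic energy above the separated molecules at ωB97M-V/def2-TZVP//B3LYP-D3(BJ)/def2-SVP in the gas phase. With that comes a reaction energy of -17.5 kcal/mol in electronic energy between the separate, relaxed molecules of the two sides at ωB97M-V/def2-TZVP//B3LYP-D3(BJ)/def2-SVP in the gas phase. Set against B3LYP-D3(BJ)/def2-SVP, ωB97M-V/def2-TZVP//B3LYP-D3(BJ)/def2-SVP raises the barrier, counted from the separated molecules, by 3.4 kcal/mol, both in electronic energy in the gas phase.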